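The reactant is `CO[C@H:2]1[C:6](=O)[CH:5]=[C:7]1c1cccc(C#N)c1`, a four-membered carbon ring. C2 bears a methoxy group and one hydrogen, and it is bonded to the carbonyl carbon C6. On the other side of the ring, C7 bears a phenyl ring with a cyano group in the meta position. C5 carries one hydrogen and stands between C6 and C7, double-bonded to C7.

What has to change to reach `CO/[CH:2]=[C:7](\c1cccc(C#N)c1)[CH:5]=[C:6]=O`? C6-C2 breaks, and the ring is gone. C6-C5 rises to a double bond, C7-C2 rises to a double bond, and C5-C7 drops to a single bond. The methoxy group stays on C2, the aryl group stays on C7, and the oxygen stays on C6.

As drawn, from left to right, this step is an electrocyclic ring opening of a cyclobutenone to a vinylketene.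

Three questions are open. How high is the saddle point? Does that number hold from one level of theory to the next? What does a continuum medium do to it?

Start with the height. For all that comes, read every energy as electronic energy at ωB97M-V/def2-TZVP on geometries from B3LYP-D3(BJ)/def2-SVP in the gas phase unless the sentence names something else, and every barrier as measured from the reactant at its lowest located minimum. For this step the calculation arrives at a barrier of 25.1 kcal/mol in electronic energy above the reactant at its lowest located minimum at ωB97M-V/def2-TZVP//B3LYP-D3(BJ)/def2-SVP in the gas phase.

Now keep the structures and change only the method. With the saddle point and the minima on both sides kept as optimised at B3LYP-D3(BJ)/def2-SVP, the barrier in electronic energy above the reactant at its lowest located minimum in the gas phase comes to 21.4 kcal/mol at B3LYP-D3(BJ)/def2-SVP, 24.2 kcal/mol at M06-2X/def2-TZVP, 23.7 kcal/mol at PBE0-D3(BJ)/def2-SVP, 25.6 kcal/mol at ωB97X-D/6-311+G(d,p) and 25.1 kcal/mol at ωB97M-V/def2-TZVP.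

How far does each of these stand from the level that produced the geometries? For the first of them, with B3LYP-D3(BJ)/def2-SVP as the reference, M06-2X/def2-TZVP//B3LYP-D3(BJ)/def2-SVP gives a barrier, counted from the reactant at its lowest located minimum, that is 2.8 kcal/mol higher, in electronic energy in the gas phase. The next one reads differently: with B3LYP-D3(BJ)/def2-SVP as the reference, PBE0-D3(BJ)/def2-SVP//B3LYP-D3(BJ)/def2-SVP gives a barrier, counted from the reactant at its lowest located minimum, that is 2.3 kcal/mol higher, in electronic energy in the gas phase. For the third, with B3LYP-D3(BJ)/def2-SVP as the reference, ωB97X-D/6-311+G(d,p)//B3LYP-D3(BJ)/def2-SVP gives a barrier, counted from the reactant at its lowest located minimum, that is 4.2 kcal/mol higher, in electronic energy in the gas phase.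

Then the medium, in four continuum settings, two for each solvent. In the first setting, the barrier, counted from the reactant at its lowest located minimum, rises by 1.1 kcal/mol on the way from the gas phase into a conductor-like polarizable continuum model of acetonitrile, at B3LYP-D3(BJ)/def2-SVP, in electronic energy. In the second, the barrier, counted from the reactant at its lowest located minimum, rises by 1.4 kcal/mol on the way from the gas phase into the SMD (solvation model based on density) continuum model of acetonitrile, at B3LYP-D3(BJ)/def2-SVP, in electronic energy. The other solvent comes next, and here the barrier, counted from the reactant at its lowest located minimum, moves by 0.6 kcal/mol, which counts as about the same, on the way from the gas phase into a conductor-like polarizable continuum model of toluene, at B3LYP-D3(BJ)/def2-SVP, in electronic energy. In the last setting, the barrier, counted from the reactant at its lowest located minimum, moves by 1.0 kcal/mol, which counts as about the same, on the way from the gas phase into the SMD (solvation model based on density) continuum model of toluene, at B3LYP-D3(BJ)/def2-SVP, in electronic energy.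

Where does the step lead, once the ring has opened?

The path has a -2.3 kcal/mol reaction energy in electronic energy between the minima at the two ends of the path at B3LYP-D3(BJ)/def2-SVP in the gas phase.

The same path has a 0.0 kcal/mol reaction energy in electronic energy between the minima at the two ends of the path at ωB97M-V/def2-TZVP//B3LYP-D3(BJ)/def2-SVP in the gas phase.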